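Let us begin at the board with what is drawn: `C[C:5](C)(c1cccc(F)c1)[C:9](=[O:8])[N-:2][Br:4]>>C[C:5](C)(c1cccc(F)c1)[N:2]=[C:9]=[O:8].[Br-:4]`. On the left, C5 is a quaternary carbon. It carries two methyl groups and a phenyl ring with a fluorine in the meta position, and its fourth bond goes to the carbonyl carbon C9. C9 bears O8 and the anionic nitrogen N2, and N2 holds Br4. On the right, C5-N2 forms, C5-C9 breaks and N2-Br4 breaks, so the bromine leaves as bromide. C9-N2 rises to a double bond, which leaves C9 in the isocyanate group.

As drawn, from left to right, this step is a Hofmann rearrangement of an N-haloamide anion to an isocyanate and a halide ion.

There is one saddle point here, yet several numbers can be called its barrier. How high is it? What does that height become as we change the kind of energy, the level and the medium? We need a convention for the first number. Unless something else is named, barriers are counted from the reactant at its lowest located minimum and given in electronic energy, in a conductor-like polarizable continuum model of water, at ωB97M-V/def2-TZVP//B3LYP-D3(BJ)/ma-def2-SVP (with p functions on hydrogen); the geometries were optimised in that medium too.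

Our starting number is a barrier that comes to 21.5 kcal/mol above the reactant at its lowest located minimum, in electronic energy at ωB97M-V/def2-TZVP//B3LYP-D3(BJ)/ma-def2-SVP (with p functions on hydrogen) in a conductor-like polarizable continuum model of water.

Where does the saddle point stand once the vibrations enter? The first entry on the board is a barrier that comes to 19.7 kcal/mol above the reactant at its lowest located minimum, in electronic energy with zero-point energy at ωB97M-V/def2-TZVP//B3LYP-D3(BJ)/ma-def2-SVP (with p functions on hydrogen) in a conductor-like polarizable continuum model of water. Beneath it we write a barrier that comes to 20.1 kcal/mol above the reactant at its lowest located minimum, in enthalpy at ωB97M-V/def2-TZVP//B3LYP-D3(BJ)/ma-def2-SVP (with p functions on hydrogen) in a conductor-like polarizable continuum model of water. The next line is a barrier that comes to 18.3 kcal/mol above the reactant at its lowest located minimum, in free energy (harmonic, 1 atm) at ωB97M-V/def2-TZVP//B3LYP-D3(BJ)/ma-def2-SVP (with p functions on hydrogen) in a conductor-like polarizable continuum model of water.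

The soft vibrations can be handled another way. The treatment of low modes after Grimme gives each vibration an entropy between that of a harmonic oscillator and that of a free rotor, the softer the vibration the closer to the rotor, while zero-point energy and enthalpy stay harmonic. With that treatment the calculation has a barrier that comes to 18.8 kcal/mol above the reactant at its lowest located minimum, in free energy (low modes after Grimme, 1 atm) at ωB97M-V/def2-TZVP//B3LYP-D3(BJ)/ma-def2-SVP (with p functions on hydrogen) in a conductor-like polarizable continuum model of water.

What about the standard state? For the harmonic case we note a barrier that comes to 18.3 kcal/mol above the reactant at its lowest located minimum, in free energy (harmonic, 1 M) at ωB97M-V/def2-TZVP//B3LYP-D3(BJ)/ma-def2-SVP (with p functions on hydrogen) in a conductor-like polarizable continuum model of water. For the low-mode case we note a barrier that comes to 18.8 kcal/mol above the reactant at its lowest located minimum, in free energy (low modes after Grimme, 1 M) at ωB97M-V/def2-TZVP//B3LYP-D3(BJ)/ma-def2-SVP (with p functions on hydrogen) in a conductor-like polarizable continuum model of water.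

Now we keep the structures and change the functional and the basis set. On the geometries optimised at B3LYP-D3(BJ)/ma-def2-SVP (with p functions on hydrogen), the saddle point's and those of the minima on both sides, the barrier in electronic energy above the reactant at its lowest located minimum in a conductor-like polarizable continuum model of water comes to 15.2 kcal/mol at B3LYP-D3(BJ)/ma-def2-SVP (with p functions on hydrogen), 13.8 kcal/mol at B3LYP-D3(BJ)/def2-TZVP, 20.6 kcal/mol at M06-2X/def2-TZVP, 18.1 kcal/mol at PBE0-D3(BJ)/def2-TZVP and 21.5 kcal/mol at ωB97M-V/def2-TZVP.

Last comes the medium, and we take its three cases one at a time. The barrier, counted from the reactant at its lowest located minimum, falls by 2.4 kcal/mol on the way from the gas phase into a conductor-like polarizable continuum model of dichloromethane, at B3LYP-D3(BJ)/ma-def2-SVP (with p functions on hydrogen), both on the geometries optimised in a conductor-like polarizable continuum model of water, in electronic energy. Next, the barrier, counted from the reactant at its lowest located minimum, falls by 2.9 kcal/mol on the way from the gas phase into a conductor-like polarizable continuum model of acetonitrile, at B3LYP-D3(BJ)/ma-def2-SVP (with p functions on hydrogen), both on the geometries optimised in a conductor-like polarizable continuum model of water, in electronic energy. For the third case, the barrier, counted from the reactant at its lowest located minimum, falls by 3.1 kcal/mol on the way from the gas phase into a conductor-like polarizable continuum model of water, at B3LYP-D3(BJ)/ma-def2-SVP (with p functions on hydrogen), both on the geometries optimised in a conductor-like polarizable continuum model of water, in electronic energy.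

Where does the step lead? The path ends with a reaction energy that comes to -43.7 kcal/mol between the minima at the two ends of the path, in electronic energy at ωB97M-V/def2-TZVP//B3LYP-D3(BJ)/ma-def2-SVP (with p functions on hydrogen) in a conductor-like polarizable continuum model of water. The same path has a reaction energy that comes to -46.5 kcal/mol between the minima at the two ends of the path, in electronic energy at B3LYP-D3(BJ)/ma-def2-SVP (with p functions on hydrogen) in a conductor-like polarizable continuum model of water.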